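The forecaster thought first that the trifluoromethyl group should make the peracid strongly electrophilic. I put the drawing down next to that thought: `Clc1cccc([CH:4]=[CH2:6])c1.FC(F)(F)[C:9](=[O:5])[O:7][OH:3]>>Clc1cccc([C@H:4]2[CH2:6][O:3]2)c1.FC(F)(F)[C:9]([OH:5])=[O:7]`.

The step drawn here, read from left to right, is an epoxidation of an alkene by a peracid (the Prilezhaev reaction).

Partner A is `[CH2:6]=[CH:4]c1cccc(Cl)c1`, which bears C4 and C6, and partner B is `[O:5]=[C:9]([O:7][OH:3])C(F)(F)F`, which bears H3, O3, O5, O7 and C9.

I read the changes off the two sides. C6-O3 forms. C4-O3 forms. H3-O5 forms. O3-H3 breaks and O3-O7 breaks. That makes three bonds formed and two broken. C6-C4 drops to a single bond. O7-C9 rises to a double bond, and C9-O5 drops to a single bond. I commit to that bookkeeping and go back to the forecaster's line of thought.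

The forecaster expected the leaving carboxylate to be very good. It reasoned that the meta chlorine would make the alkene a slightly poorer nucleophile. It judged that this effect would be modest. The forecaster argued that a bimolecular step should pay for lost translational and rotational freedom. It concluded that these opposing terms would settle on one figure for the free-energy barrier.

The forecaster reasoned that a strongly exothermic reaction should reach its transition state early. It expected the forming carbon-oxygen bonds to be still long. It reasoned that the benzylic carbon C4 could stabilize positive charge during electrophilic attack. It concluded that O3 should stay farther from C4 than from C6. It expected H3 to stay essentially attached to O3, with O3-H3 only slightly lengthened.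

Now I open the calculation. It locates a saddle point with a single imaginary frequency of 421i cm-1. The path has a single stage.

Energies come next, and I fix their reading once: unless the sentence names something else, read every energy as free energy (harmonic, 1 M) at ωB97M-V/def2-TZVP on geometries from B3LYP-D3(BJ)/def2-SVP in the gas phase and every barrier as measured from the separated molecules. The whole step comes out with a reaction energy of -49.8 kcal/mol in free energy (harmonic, 1 M) between the separate, relaxed molecules of the two sides at ωB97M-V/def2-TZVP//B3LYP-D3(BJ)/def2-SVP in the gas phase.

Now the climb. On the geometries optimised at B3LYP-D3(BJ)/def2-SVP, the saddle point's and those of the minima on both sides, the barrier in free energy (harmonic, 1 M) above the separated molecules in the gas phase comes to 15.7 kcal/mol at B3LYP-D3(BJ)/def2-SVP, 13.6 kcal/mol at B3LYP-D3(BJ)/6-31G(d), 30.2 kcal/mol at M06-2X/def2-TZVP, 25.8 kcal/mol at ωB97X-D/def2-SVP and 26.8 kcal/mol at ωB97M-V/def2-TZVP. The blind forecast of 17.0 kcal/mol for the barrier in free energy (harmonic, 1 M) above the separated molecules at ωB97M-V/def2-TZVP//B3LYP-D3(BJ)/def2-SVP in the gas phase proved 9.8 kcal/mol too low.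

I look at what the two partners pay at the saddle point. The electronic distortion energy of partner B at B3LYP-D3(BJ)/def2-SVP in the gas phase, 21.9 kcal/mol, is larger than that of partner A, 1.5 kcal/mol. Next comes an electronic interaction energy of -16.2 kcal/mol between the two distorted partners at the transition state at B3LYP-D3(BJ)/def2-SVP in the gas phase. I check the frontier orbitals too. The gap from the HOMO of partner B to the LUMO of partner A at B3LYP-D3(BJ)/def2-SVP, 7.3 eV, is larger than the gap from the HOMO of partner A to the LUMO of partner B at B3LYP-D3(BJ)/def2-SVP, 4.8 eV.

Now the geometry, one bond at a time. I walk one forming bond backwards, from C4-O3 measuring 1.43 Å at the product end of the path to C4-O3 measuring 2.34 Å at the transition state. The forecast of 2.20 Å for C4-O3 proved 0.14 Å too short, which counts as a hit.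

The bond to hydrogen is my next stop. The path takes it from O3-H3 measuring 0.99 Å at the reactant end of the path to O3-H3 measuring 1.00 Å at the transition state. The forecast of 1.05 Å for O3-H3 proved 0.05 Å too long, which counts as a hit.

The remaining lengths complete the saddle point, with C6-O3 measuring 2.01 Å, H3-O5 measuring 1.77 Å and O3-O7 measuring 1.79 Å.

I want a measure of progress now. The bond orders are of Wiberg's kind, in the IAO basis and the charges are IAO charges, at B3LYP-D3(BJ)/def2-SVP. Across the pair, partner A has given up 0.32 e of charge at the transition state. On O3 I find a bond order of 0.33 for C6-O3 at the transition state, a bond order of 0.17 for C4-O3 and a bond order of 0.55 for O3-O7. On the hydrogen I find a bond order of 0.76 for O3-H3 and a bond order of 0.10 for H3-O5. Along the path H3-O5 and O3-H3 change together. Around C9 the calculation has a bond order of 1.31 for O7-C9 at the transition state and a bond order of 1.65 for C9-O5. Between the alkene carbons I read a bond order of 1.53 for C6-C4.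

Then I turn bond orders into progress. O3-O7 has covered 44% of the way to its product bond order, and C6-O3 has covered 36% of the way to its product bond order. For the other forming bond and the hydrogen, C4-O3 has covered 19% of the way to its product bond order, and O3-H3 has covered 5% of the way to its product bond order. One number for the whole step remains: the several forming and breaking bonds have made 22% of their change in bond order on average. The blind forecast that the transition state would be early holds: this is an early transition state.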